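`N1(C)C(=O)C(C(=O)/C=C/C(C)=[CH:4]/[CH:6]2[CH2:3][CH2:1][CH2:2][CH2:7][CH2:5]2)=C(O)C1`

The saturated carbon ring C6-C3-C1-C2-C7-C5 is the part that moves in `N1(C)C(=O)C(C(=O)/C=C/C(C)=[CH:4]/[CH:6]2[CH2:3][CH2:1][CH2:2][CH2:7][CH2:5]2)=C(O)C1`. Behind both geometries and energies stands a neural network potential named OrbMol v2. Ring atoms C3, C1, C2, C7 and C5 are methylene groups, while C6 bears a single hydrogen and the only substituent on the ring, which begins at the alkene carbon C4. C4 itself carries a hydrogen and is joined by a double bond to a carbon bearing a methyl group. From that carbon the chain runs through a further alkene unit to a ketone carbonyl, and the ketone carbon is attached to a nitrogen-containing ring. That ring holds an enol hydroxyl, a lactam carbonyl, a methylene group and a methyl group on nitrogen. The step is a cyclohexane ring moving out of its chair. The ring carbons C3 and C5 flank the point of attachment at C6, and C1, C2 and C7 complete the far side of the ring. The whole chain and the nitrogen-containing ring ride on C6 as the carbocycle folds, and no bond forms or breaks during the step. The drawing leaves the ring shape open. Which orientation does C4 take on C6 in the starting form, and does that chair rank below its ring-flipped partner? What form does the ring reach at the end of the step, and how does its puckering evolve along the way? What energy separates these forms? C4 on C6 is axial in the starting chair. Whether this chair is the lower of the two was not computed. A chair lies at the start and a twist-boat at the end. The ring's puckering amplitude moves from 0.57 Å through 0.58 Å at the transition state to 0.77 Å. The potential mimics ωB97M-V in def2-TZVPD. The energies that follow concern this single conformational step, with every bond of the drawing kept intact. The scale is gas-phase electronic energy, from the starting form, where nothing else is named. The path from the chair crosses a saddle point 10.7 kcal/mol above the start in electronic energy and carries 10.5 kcal/mol as the free energy of activation at 298 K (low modes treated after Grimme). The path was traced from one initial conformer. The second minimum sits 5.8 kcal/mol above the first in electronic energy. The twist-boat faces a return barrier of 4.9 kcal/mol in electronic energy. In free energy at 298 K, end minus start is 5.5 kcal/mol. Other ways out of this chair, and the other chair, were not computed.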